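`[CH3:1][OH:3].COC(=O)c1ccc(/[CH:7]=[N:2]/C)cc1>>[CH2:1]=[O:3].COC(=O)c1ccc([CH2:7][NH:2]C)cc1`

`[CH3:1][OH:3].COC(OC)/[CH:7]=[N:2]/C>>[CH2:1]=[O:3].COC(OC)[CH2:7][NH:2]C`

Taken from left to right as drawn, the one reaction is an uncatalysed transfer of two hydrogens from an alcohol to an imine and so is the other.

The single change between the two structures is the group on C7: an aromatic ring carrying an ester group in the 4-(methoxycarbonyl)phenyl member, and a carbon carrying two methoxy groups and a hydrogen in the dimethoxymethyl member. The left-hand side of each reaction holds methanol and an imine, with C7 double-bonded to N2 and a methyl group on N2. The right-hand side holds formaldehyde and a secondary amine, with that methyl group still on N2.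

In both members, H1-C7 and H3-N2 are the new bonds of the right-hand side. H1-C1 and O3-H3 are gone from it. C7-N2 drops to a single bond, and C1-O3 rises to a double bond.

On each side of each reaction, the changed group is bonded directly to C7, one of the atoms whose bonds change. In the 4-(methoxycarbonyl)phenyl member, C7 is attached to a carbon of the six-membered ring, and the ester group stands on the ring carbon opposite that attachment, away from the atoms whose bonds change. In the dimethoxymethyl member, the carbon attached to C7 bears both methoxy groups, so their oxygens are each two bonds from C7.

Reactants and products keep the structures optimised at B3LYP-D3(BJ)/def2-SVP, where their harmonic frequencies are computed as well; right-hand side less left-hand side, taken between the separate, relaxed molecules of the two sides: that is either member's reaction energy; lower means further towards the negative; at 1.0 kcal/mol or less apart, two reaction energies are too close to call; the four reaction energies are computed at B3LYP-D3(BJ)/def2-SVP for the gas phase; free energy is meant at 298.15 K, with each molecule as an ideal gas at 1 atm.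

In electronic energy the reaction energy of the 4-(methoxycarbonyl)phenyl member is 2.6 kcal/mol and that of the dimethoxymethyl member -3.6 kcal/mol; the two differ by 6.2 kcal/mol, with the dimethoxymethyl member the lower.

The 4-(methoxycarbonyl)phenyl member has a reaction energy of 3.0 kcal/mol in free energy, the dimethoxymethyl member one of -2.8 kcal/mol; the difference comes to 5.8 kcal/mol, and the lower value belongs to the dimethoxymethyl member.

The dimethoxymethyl member's reaction energy less the 4-(methoxycarbonyl)phenyl member's equals the energy of an exchange on paper, in which the dimethoxymethyl member's reaction runs forwards and the 4-(methoxycarbonyl)phenyl member's backwards.

The step from electronic energy to free energy changes the reaction energy of the 4-(methoxycarbonyl)phenyl member by +0.4 kcal/mol and that of the dimethoxymethyl member by +0.8 kcal/mol; the difference reads -6.2 kcal/mol in electronic energy and -5.8 kcal/mol in free energy and so changes by 0.4 kcal/mol.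

In this class, where 133 pairs of 123 reactions are counted, by size, reaction energies shift by 0.5 kcal/mol in the median and differences change by 0.3 kcal/mol; eight in ten differences change by no more than 0.8 kcal/mol; ranking is possible in electronic energy for 91 pairs: in free energy the ranking comes out the same in 87, opposite in none, too close to call in 4; this pair was itself counted.

In the case of one more pair from this class, the difference in electronic energy is kept as the estimate in free energy, with 0.8 kcal/mol either way covering eight cases out of ten; the lower member stays the lower in 87 of 91 pairs that can be ranked; the 0.3 kcal/mol of a difference compares with 0.5 kcal/mol for a reaction energy on its own: larger, though not double; the 0.8 kcal/mol reflects how the differences scatter, not how accurate the harmonic treatment is.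

The rule, applied to this pair, misses by 0.4 kcal/mol, within the 0.8 kcal/mol allowed; the dimethoxymethyl member stays the lower member, in electronic energy and in free energy.

How often such an estimate holds was counted on some computed cases of the class; for further cases it may hold less often.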